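A: Start with the reactant, `COC(C[C:6]1([O:8]C)[N:9]=[N:2]1)OC`. It holds a three-membered ring of one carbon and two nitrogens, and those two nitrogens are joined by a double bond.

B: In the labels the ring is C6, N9 and N2. C6 is the ring atom with substituents: a methoxy group through O8, and a methylene group.

A: That methylene group is bonded to a carbon with two methoxy groups and one hydrogen. This carbon is two bonds from C6.

B: Write the whole step down.

A: As drawn, it is `COC(C[C@@:6]1([O:8]C)[N:9]=[N:2]1)OC>>COC(C[C:6][O:8]C)OC.[N:9]#[N:2]`.

A: The step drawn here, read from left to right, is a loss of dinitrogen from a diazirine to a carbene.

B: Then two bonds break, C6-N9 and C6-N2, and N9 and N2 leave as `[N:9]#[N:2]`. N9-N2 is drawn double in the ring and triple in that molecule. C6 has four neighbours in the reactant: O8, N9, N2 and the methylene carbon. In `C[O:8][C:6]CC(OC)OC` it has two, O8 and the methylene carbon, and the carbon with the two methoxy groups is drawn alike on both sides.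

A: Before any numbers, the conventions. For all that comes, unless something else is named, an energy here is an electronic energy at B3LYP-D3(BJ)/def2-SVP in the gas phase, and a barrier is counted from the minimum at the reactant end of the path. Also, the bond orders are of Wiberg's kind, in the IAO basis.

B: Where does the transition state lie?

A: The transition state lies at 29% of the stretch of the path in which the bonds change.

B: How far have the two breaking bonds come at that point?

A: The two breaking bonds have made 36% of their change in bond order at the transition state, on average: by that measure (under 40% early, over 60% late) it is early; where it lies on the way, in per cent of the stretch, is another measure.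

B: How high is the barrier?

A: The calculation gives a barrier in electronic energy above the minimum at the reactant end of the path at B3LYP-D3(BJ)/def2-SVP in the gas phase that comes to 28.7 kcal/mol. Beside it stands a barrier in electronic energy above the minimum at the reactant end of the path at ωB97M-V/def2-TZVP//B3LYP-D3(BJ)/def2-SVP in the gas phase that comes to 30.5 kcal/mol. The path runs in one stage.

B: Now take C6 and its two nitrogens along the path.

A: Look at C6-N9 and C6-N2 here: at 50% of the stretch of the path in which the bonds change the electronic energy at B3LYP-D3(BJ)/def2-SVP in the gas phase is 22.4 kcal/mol above the minimum at the reactant end of the path, with C6-N9 at 1.95 Å (bond order 0.36), C6-N2 at 2.26 Å (0.27).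

B: Where do C6-N9 and C6-N2 stand then?

A: Next, at 96% of that stretch the energy is 6.9 kcal/mol, with C6-N9 at 2.51 Å (bond order 0.06), C6-N2 at 2.74 Å (0.05). At 96% of that stretch the path is not yet at its end: the energy there lies 6.7 kcal/mol above the minimum at the product end of the path. The step has a reaction energy in electronic energy between the minima at the two ends of the path at B3LYP-D3(BJ)/def2-SVP in the gas phase that comes to 0.2 kcal/mol. B3LYP-D3(BJ)/def2-SVP puts this step's reaction energy too high: on the same geometries ωB97M-V/def2-TZVP gives -4.7 kcal/mol. In electronic energy the step is therefore downhill, not uphill.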